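A forecaster looking at this step had the drawn structures, the bonds that change, the level, the medium and the question, and it had no number of the calculation. The reaction as drawn is `[N-:7]=[N+:8]=[O:6].CN(C)C(=O)[C:4]1=[CH:2]CCCC1>>CN(C)C(=O)[C@@:4]12CCCC[C@@H:2]1[N:7]=[N:8][O:6]2`.

As drawn, from left to right, this step is a 1,3-dipolar cycloaddition of nitrous oxide to an alkene. Partner A is `[N-:7]=[N+:8]=[O:6]`, which bears O6, N7 and N8, and partner B is `CN(C)C(=O)[C:4]1=[CH:2]CCCC1`, which bears C2 and C4. In the drawing, O6-C4 and N7-C2 form, C4-C2 drops to a single bond and O6-N8 drops to a single bond. The product has a five-membered ring of O6, N8, N7, C2 and C4, fused at C2 and C4 to the six-membered carbocycle, and C4 bears the dimethylamide group.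

The forecaster reasoned that the amide group would withdraw density from the alkene and would make C2 its electrophilic end. The forecaster then took N7 for the nucleophilic end of the dipole, probably mistakenly, since in the usual picture of nitrous oxide that end is the oxygen. On the forecaster's premise, N7-C2 should be the shorter forming bond at the transition state. The forecaster expected O6-C4 to stay long at a fully substituted carbon, with the oxygen end acting, on the same premise, as the weaker electrophile. The forecaster reasoned that nitrous oxide would make a poor dipole because its linear frame would have to bend and its frontier orbitals would sit at unfavourable energies. The intrinsic barrier should then be high for any alkene. The forecaster expected the loss of translational and rotational entropy in a bimolecular event to push the free-energy barrier up further. The forecaster judged that the need to bend nitrous oxide would leave the partial bonds midway to their final lengths. The transition state should then be neither clearly early nor clearly late, and the forecaster concluded that it would be central.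

In the calculation, the path has a single stage, and the saddle point has a single imaginary frequency of 484i cm-1. The saddle point shows an O6-C4 distance of 2.06 Å at the transition state, and the forecast of 2.40 Å for O6-C4 turned out 0.34 Å too long. On the nitrogen side the same structure has an N7-C2 distance of 1.97 Å. The forecast of 2.10 Å for N7-C2 turned out 0.13 Å too long, which counts as a hit. The finished ring has an O6-C4 distance of 1.44 Å at the product end of the path and an N7-C2 distance of 1.48 Å. O6-C4 makes up 37% of the stretching of the two forming bonds in the imaginary mode, and N7-C2 makes up 63% of the stretching of the two forming bonds in the imaginary mode.

The bond orders are of Wiberg's kind, in the IAO basis and the charges are IAO charges, at B3LYP-D3(BJ)/def2-SVP. Between the forming bonds, the bond order of O6-C4 at the transition state, 0.34, is smaller than that of N7-C2, 0.47. Within the frameworks of the two partners the saddle point has a bond order of 1.39 for O6-N8 at the transition state, a bond order of 1.40 for C4-C2 and a bond order of 2.06 for N7-N8. In terms of progress, O6-C4 has covered 37% of the way to its product bond order, and N7-C2 has covered 49% of the way to its product bond order. Averaged over the pair, the two forming bonds have made 43% of their change in bond order on average. As for the look of the saddle point, the blind forecast that the transition state would be central holds: this is a central transition state.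

The energies come next. For these, the level is ωB97M-V/def2-TZVP//B3LYP-D3(BJ)/def2-SVP in the gas phase, the energies are given in free energy (low modes after Grimme, 1 M) and a barrier is counted from the separated molecules, unless something else is named. The overall step comes with a 2.1 kcal/mol reaction energy in free energy (low modes after Grimme, 1 M) between the separate, relaxed molecules of the two sides at ωB97M-V/def2-TZVP//B3LYP-D3(BJ)/def2-SVP in the gas phase. The cost of reaching the saddle point can be split between the partners. The 37.7 kcal/mol of electronic energy to distort partner A, the 15.3 kcal/mol of electronic energy to distort partner B and the electronic interaction energy of -23.0 kcal/mol between them add up to the barrier of 30.0 kcal/mol in electronic energy above the separated molecules at B3LYP-D3(BJ)/def2-SVP in the gas phase. A continuum around the molecules is the next question. Going from the gas phase to the SMD (solvation model based on density) continuum model of acetonitrile at B3LYP-D3(BJ)/def2-SVP, in electronic energy, lowers the barrier, counted from the separated molecules, by 2.3 kcal/mol. Going from the gas phase to the SMD (solvation model based on density) continuum model of toluene at B3LYP-D3(BJ)/def2-SVP, in electronic energy, moves the barrier, counted from the separated molecules, by 0.5 kcal/mol: the two values count as about the same. For the barrier in free energy, one set of structures, the saddle point and the minima on both sides as optimised at B3LYP-D3(BJ)/def2-SVP, gives a barrier in free energy (low modes after Grimme, 1 M) above the separated molecules in the gas phase of 40.2 kcal/mol at B3LYP-D3(BJ)/def2-SVP, 44.0 kcal/mol at B3LYP-D3(BJ)/def2-TZVP, 42.5 kcal/mol at M06-2X/6-31G(d), 43.6 kcal/mol at PBE0-D3(BJ)/def2-TZVP and 44.8 kcal/mol at ωB97M-V/def2-TZVP. The blind forecast of 40.0 kcal/mol for the barrier in free energy (low modes after Grimme, 1 M) above the separated molecules at ωB97M-V/def2-TZVP//B3LYP-D3(BJ)/def2-SVP in the gas phase turned out 4.8 kcal/mol too low.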